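Question: for the step `C[N:4]([SiH3:8])[C:2](C1OCCO1)=[O:5]>>C/[N:4]=[C:2](\C1OCCO1)[O:5][SiH3:8]`, which bonds change, and what barrier does the calculation give for it?

Si8-O5 has to be made and Si8-N4 has to be broken. The step drawn here, read from left to right, is a 1,3-shift of a silyl group from nitrogen to oxygen. The step involves one molecule, and reactant and product are isomers, with no formal charge on either side. The reactant is an amide: C2 is the carbonyl carbon, doubly bonded to O5 and singly bonded to N4. N4 carries a methyl group and the silyl group, whose silicon, Si8, has three hydrogens. The remaining substituent on C2 is a five-membered ring of three carbons and two oxygens, attached through the ring carbon that lies between the two oxygens. The product is a silyl imidate. N4-C2 rises to a double bond and C2-O5 drops to a single bond. N4 now bears the methyl group and its double bond to C2, while O5 links C2 to Si8.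

Electronic energies in the gas phase, barriers from the reactant at its lowest located minimum; both levels on geometries from B3LYP-D3(BJ)/def2-SVP. This step's barrier reads 15.5 kcal/mol at B3LYP-D3(BJ)/def2-SVP and 14.6 kcal/mol at B3LYP-D3(BJ)/def2-TZVP, a move by -0.9 kcal/mol. In its class, 185 steps computed alike, the same change comes to -0.5 kcal/mol in the median and to between -0.9 kcal/mol and -0.2 kcal/mol in eight of ten: this step lies at the lower edge of that span. Take the barrier at B3LYP-D3(BJ)/def2-SVP of a next step computed alike and add the median of its class; the barrier at B3LYP-D3(BJ)/def2-TZVP should lie within 0.4 kcal/mol of that: the sum lay that near in eight of ten or more of the steps counted. On this step itself the barrier at B3LYP-D3(BJ)/def2-SVP lies 0.9 kcal/mol from the one at B3LYP-D3(BJ)/def2-TZVP; the median added brings it to 15.0 kcal/mol, 0.4 kcal/mol away: within the allowance. This step is itself among the 185 steps counted.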